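`[H]/N=[C:9]1\[C-:6](C)[C@H:2](C)[N@@H+:8]1O`

Which bonds have to be made and broken among N8, C2, C6 and C9 in this step: `[H]/N=[C:9]1\[C-:6](C)[C@H:2](C)[N@@H+:8]1O>>[H]/N=[C:9](\[C:6](C)=[CH:2]/C)[NH:8]O`? A class here gathers steps in which the same bonds change; in this step a carbon-nitrogen bond breaks and a carbon-carbon single bond becomes a double bond; its fellow members are steps that start from one molecule, from a public data set, recomputed here. For the class it counts which bonds change and which of them share an atom, nothing else in the molecule; no member has more than 10 non-hydrogen atoms.

What does the starting molecule hold? It is a single molecule built on a four-membered ring of C9, C6, C2 and N8. C9 is bonded to C6 and N8 in the ring, and outside the ring it carries a double bond to a nitrogen that bears one hydrogen. C2 carries one hydrogen and a methyl group, and it is bonded to both C6 and N8.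

Where do the formal charges sit? C6 carries the negative charge and a methyl group. N8 carries the positive charge, along with one hydrogen and a hydroxy group.

Which changes can be read from the drawing? N8-C2 breaks, and the ring opens there. C6-C2 rises to a double bond in the same step.

What is new in the product, `[H]/N=[C:9]([NH:8]O)\[C:6](C)=[CH:2]/C`? It is an open chain, and both formal charges are gone. C6 and C2 are now the two alkene carbons, each with its methyl group, and C2 keeps its hydrogen. N8 is neutral, and its one carbon neighbour is C9.

In this class one molecule passes through the saddle point; its barriers here are measured from the minimum at the reactant end of the path, at B3LYP-D3(BJ)/def2-SVP, gas phase, on that level's own geometries and harmonic frequencies. To the electronic barrier is added the change in zero-point energy, the energy that a molecule's vibrations keep even at absolute zero. For this step the calculation gives 11.9 kcal/mol in electronic energy and 10.5 kcal/mol with zero-point energy: its correction is -1.4 kcal/mol. The class is counted over 74 steps: their median correction is -1.1 kcal/mol, and four in five of them fall between -1.4 kcal/mol and -0.7 kcal/mol; the step told here lies at the lower end of that range. A margin of 0.4 kcal/mol around the electronic barrier less 1.1 kcal/mol took in at least four in five of these steps: keep it for a further step. For this step the median correction gives 10.8 kcal/mol, the computed barrier 10.5 kcal/mol: a gap of 0.3 kcal/mol, inside the margin.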